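Which bonds have to be made and broken in `COc1ccc([C@H:7]([CH:1]=[CH2:6])[O:3][C:8]#[N:4])cc1>>COc1ccc(/[CH:7]=[CH:1]/[CH2:6][N:4]=[C:8]=[O:3])cc1`?

One bond has to be made, N4-C6, and one has to be broken, O3-C7. The step drawn here, read from left to right, is a [3,3]-sigmatropic rearrangement of an allylic cyanate or thiocyanate to an isocyanate or isothiocyanate.

Let us go through the reactant `[CH2:6]=[CH:1][C@H:7]([O:3][C:8]#[N:4])c1ccc(OC)cc1` slowly. C7 is the stereocentre as drawn, and it bears four different partners: a hydrogen, a para-methoxyphenyl group, O3 and C1. C1 carries one hydrogen and is joined by a double bond to C6, a methylene end, so the allyl part of the molecule runs C7, C1, C6. O3 is the link between C7 and C8. C8 is joined by a triple bond to N4, a terminal nitrogen that bears nothing else. O3, C8 and N4 are the cyanate group, held to C7 through oxygen.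

Four further changes can be read from the two drawings. C8-O3 rises to a double bond, and N4-C8 drops to a double bond. On the allyl side, C7-C1 rises to a double bond, and C1-C6 drops to a single bond. At the saddle point the reacting atoms O3, C7, C1, C6, N4 and C8 form a ring of six atoms. The methoxy group and the benzene ring hold no changing bond, and they remain on C7 as drawn.

What is new in the product `COc1ccc(/[CH:7]=[CH:1]/[CH2:6][N:4]=[C:8]=[O:3])cc1` is the isocyanate group on C6, with N4 double-bonded to C8 and C8 double-bonded to O3, and the E double bond between C7 and C1. C7 now bears the para-methoxyphenyl group and one hydrogen, and it is a stereocentre no more.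

B3LYP-D3(BJ)/def2-SVP, gas phase, for energies, geometries and harmonic frequencies alike; in this class one molecule passes through the saddle point, and both barriers count from the reactant at its lowest located minimum. Vibrations keep half a quantum each even at absolute zero: the zero-point energy; its change on the way to the saddle point goes into the barrier. A correction of -1.0 kcal/mol leads from 8.9 kcal/mol in electronic energy to 7.9 kcal/mol with zero-point energy. 168 reactions counted for the class: a median correction of -0.9 kcal/mol, four in five between -1.4 kcal/mol and -0.6 kcal/mol. For a further reaction of the class: its electronic barrier less 0.9 kcal/mol, margin 0.5 kcal/mol: enough in at least four of five counted reactions. Here: 8.0 kcal/mol with the median correction, 7.9 kcal/mol by the calculation: 0.1 kcal/mol apart, inside the margin.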